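In `Cc1ccc([C@@:5]2(C)[CH2:8][CH:9]=[N:4]2)cc1>>Cc1ccc(/[C:5](C)=[N:4]\[CH:9]=[CH2:8])cc1`, C8-C5 breaks, and no two atoms that start apart end up bonded. The reactant holds a four-membered ring of N4, C5, C8 and C9. In this ring C9 carries one hydrogen and is joined to N4 by a double bond, C8 is a methylene group lying between C9 and C5, and C5 is a saturated carbon bonded to N4 and C8. The two further groups on C5 are a methyl group and an aryl ring, a benzene ring with its own methyl group para to C5. Opening the ring gives a chain that runs from C8 through C9 and N4 to C5. N4-C5 rises to a double bond, and C5 now bears the methyl group and the aryl ring on a carbon-nitrogen double bond. C9-N4 drops to a single bond. C8-C9 rises to a double bond, which makes C8 a terminal methylene end and C9 the vinyl carbon bonded to N4.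

We have computed 46 reactions of this reaction's class ourselves and counted them into a card (a summary in numbers, counted over reactions of one class); as drawn, each of them is a four-electron ring opening of a 1-azetine; all of them start from a 1-azetine with a methoxy or phenyl group at position 2 and a group at position 4, or a 4-methyl-1-azetine with a second group at position 4; of each the card counts the path that forms the new carbon-nitrogen double bond in the (Z) form. The level is ωB97M-V/def2-TZVP//B3LYP-D3(BJ)/def2-SVP in the gas phase, the energies are electronic, and a barrier counts from the minimum at the reactant end of the path. Half of the card's barriers lie under 37.6 kcal/mol, half over it; the middle eight tenths reach from 35.7 kcal/mol to 41.6 kcal/mol. For a member left out, the estimate by the others' median lies 1.8 kcal/mol from its calculated barrier on the mean; it comes within two kcal/mol for 65% of the members. This reaction's own estimate, made without it, is 37.7 kcal/mol. The calculation on this reaction itself puts the barrier at 37.3 kcal/mol. This barrier lies inside the span in which eight of ten of the card's barriers lie. Estimate and calculation lie 0.4 kcal/mol apart, the estimate too high; on the mean the card errs by 1.8 kcal/mol, so this miss is the smaller. At the saddle point, C8-C5 measures 2.15 Å to 2.19 Å in eight of ten of the card's reactions, 2.17 Å by the card's estimate and 2.17 Å in the calculation.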